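`CC/[N:4]=[C:1](\C)[N:6](C(C)C)[C:2](C)=O`

Take C2-N4, the bond to be made, and C2-N6, the bond to be broken, and find them in the reaction as drawn: `CC/[N:4]=[C:1](\C)[N:6](C(C)C)[C:2](C)=O>>CC[N:4](/[C:1](C)=[N:6]/C(C)C)[C:2](C)=O`.

The step drawn here, read from left to right, is a 1,3-shift of an acyl group between the two nitrogens of an amidine.

What do you have in the reactant? Start at C1. It carries a methyl group and stands between the two nitrogens, with a double bond to N4 and a single bond to N6. What sits on those nitrogens? N4 carries an ethyl group, and that gives it two neighbours, C1 and the ethyl carbon. N6 has three neighbours, all through single bonds: C1, the branching carbon of an isopropyl group, and C2. And what is C2? It is the carbon of an acetyl group, so it bears a methyl group and a double bond to oxygen, and its one nitrogen neighbour in the reactant is N6.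

Now, what changes at C2? C2-N4 is the new bond, and C2-N6 is lost. The methyl group and the oxygen stay on C2 on both sides of the arrow. What changes between the nitrogens and C1? N6-C1 rises to a double bond, and C1-N4 drops to a single bond. C1 stays bonded to both nitrogens and keeps its methyl group. Does any hydrogen change its place? None does, and neither side of the arrow holds a ring. Each side is one open-chain molecule with the same atoms.

What is new in the product? N4 now bears the acetyl group beside its ethyl group and C1, all through single bonds, and N6 now bears the isopropyl group and a double bond to C1.

Counted from the reactant at its lowest located minimum; in this class one molecule passes through the saddle point; all at B3LYP-D3(BJ)/def2-SVP in the gas phase, the geometries and harmonic frequencies too.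

Zero-point energy is what a molecule's vibrations keep at absolute zero; a barrier takes in its change from starting point to saddle point.

A correction of -1.7 kcal/mol leads from 27.0 kcal/mol in electronic energy to 25.3 kcal/mol with zero-point energy.

59 reactions counted for the class: a median correction of -1.7 kcal/mol, four in five between -2.0 kcal/mol and -1.4 kcal/mol.

Among these reactions a correction of -1.7 kcal/mol brought the electronic barrier to the one with zero-point energy, within a margin of 0.3 kcal/mol, in at least four cases in five.

Here: 25.3 kcal/mol with the median correction, 25.3 kcal/mol by the calculation: 0.0 kcal/mol apart, inside the margin.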